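In `C=C/[CH:6]=[N+:1](\C)[CH2-:5].C[C:8]#[C:9]C(F)F>>C=C[C@H:6]1[N:1](C)[CH2:5][C:8](C)=[C:9]1C(F)F`, two bonds have to be made: C6-C9 and C5-C8. Nothing has to be broken outright, yet C6-N1 drops to a single bond, and C9-C8, drawn triple in `C[C:8]#[C:9]C(F)F`, is drawn double in `C=C[C@@H:6]1[C:9](C(F)F)=[C:8](C)[CH2:5][N:1]1C`. Read along the product, N1, C5, C8, C9 and C6 make up a five-membered ring, with the vinyl group on C6, the difluoromethyl group on C9 and a methyl group each on C8 and N1. As drawn, from left to right, this step is a 1,3-dipolar cycloaddition of an azomethine ylide to an alkyne.

How high is the saddle point on the way to that product? It was located at B3LYP-D3(BJ)/def2-SVP in the gas phase, and the minima on both sides were optimised at that level too. At the saddle point the reacting atoms form a ring of five atoms. Energies are given in electronic energy at B3LYP-D3(BJ)/def2-SVP in the gas phase and a barrier is counted from the complex of the two partners, unless something else is named. For this step the calculation finds a barrier of 5.3 kcal/mol at B3LYP-D3(BJ)/def2-SVP in the gas phase, in electronic energy, above the complex of the two partners. The whole step carries a -68.3 kcal/mol reaction energy at B3LYP-D3(BJ)/def2-SVP in the gas phase, in electronic energy, between the minima at the two ends of the path.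

How far does the barrier differ from level to level, and how far does the reaction energy? Each level from here on is a single point on those optimised geometries.

What does B3LYP/def2-SVP give, with the basis set of the geometry's own level? Its single point yields a barrier of 7.6 kcal/mol at B3LYP/def2-SVP//B3LYP-D3(BJ)/def2-SVP in the gas phase, in electronic energy, above the complex of the two partners. Set against B3LYP-D3(BJ)/def2-SVP, B3LYP/def2-SVP//B3LYP-D3(BJ)/def2-SVP raises the barrier, counted from the complex of the two partners, by 2.3 kcal/mol; both barriers are in electronic energy in the gas phase. For the step as a whole it gives a -66.3 kcal/mol reaction energy at B3LYP/def2-SVP//B3LYP-D3(BJ)/def2-SVP in the gas phase, in electronic energy, between the minima at the two ends of the path.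

What of M06-2X/def2-TZVP, where functional and basis set both differ from the geometry's level? This single point yields a barrier of 6.2 kcal/mol at M06-2X/def2-TZVP//B3LYP-D3(BJ)/def2-SVP in the gas phase, in electronic energy, above the complex of the two partners. Set against B3LYP-D3(BJ)/def2-SVP, M06-2X/def2-TZVP//B3LYP-D3(BJ)/def2-SVP moves the barrier, counted from the complex of the two partners, by 0.9 kcal/mol: the two values count as about the same; both barriers are in electronic energy in the gas phase. Across the step it gives a -68.8 kcal/mol reaction energy at M06-2X/def2-TZVP//B3LYP-D3(BJ)/def2-SVP in the gas phase, in electronic energy, between the minima at the two ends of the path.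

The next name is ωB97M-V/def2-TZVP, and the question is the same. Its single point yields a barrier of 5.3 kcal/mol at ωB97M-V/def2-TZVP//B3LYP-D3(BJ)/def2-SVP in the gas phase, in electronic energy, above the complex of the two partners. Set against B3LYP-D3(BJ)/def2-SVP, ωB97M-V/def2-TZVP//B3LYP-D3(BJ)/def2-SVP moves the barrier, counted from the complex of the two partners, by 0.0 kcal/mol: the two values count as about the same; both barriers are in electronic energy in the gas phase. Across the step it gives a -75.9 kcal/mol reaction energy at ωB97M-V/def2-TZVP//B3LYP-D3(BJ)/def2-SVP in the gas phase, in electronic energy, between the minima at the two ends of the path.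

Two levels remain, with one functional and two basis sets between them. What does ωB97X-D/def2-TZVP give? Its single point yields a barrier of 7.2 kcal/mol at ωB97X-D/def2-TZVP//B3LYP-D3(BJ)/def2-SVP in the gas phase, in electronic energy, above the complex of the two partners. Set against B3LYP-D3(BJ)/def2-SVP, ωB97X-D/def2-TZVP//B3LYP-D3(BJ)/def2-SVP raises the barrier, counted from the complex of the two partners, by 1.9 kcal/mol; both barriers are in electronic energy in the gas phase. Across the step it gives a -73.9 kcal/mol reaction energy at ωB97X-D/def2-TZVP//B3LYP-D3(BJ)/def2-SVP in the gas phase, in electronic energy, between the minima at the two ends of the path.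

And ωB97X-D/6-311+G(d,p), the last of them? Its single point yields a barrier of 6.2 kcal/mol at ωB97X-D/6-311+G(d,p)//B3LYP-D3(BJ)/def2-SVP in the gas phase, in electronic energy, above the complex of the two partners. Set against B3LYP-D3(BJ)/def2-SVP, ωB97X-D/6-311+G(d,p)//B3LYP-D3(BJ)/def2-SVP moves the barrier, counted from the complex of the two partners, by 0.9 kcal/mol: the two values count as about the same; both barriers are in electronic energy in the gas phase. Across the step it gives a -75.5 kcal/mol reaction energy at ωB97X-D/6-311+G(d,p)//B3LYP-D3(BJ)/def2-SVP in the gas phase, in electronic energy, between the minima at the two ends of the path.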